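Student: How does this step run from the left structure to the right one, and how high is its barrier?

Tutor: Let us begin with the drawing: `C[C:4]#[N+:1][N-:2]/[C:8](C)=[N:3]/Cc1ccccc1>>C[c:4]1[n:1][n:2][c:8](C)[n:3]1Cc1ccccc1`. On the left, C4 carries a methyl group and is triply bonded to N1, which bears the formal plus charge. N2, next along the chain, bears the formal minus charge and is joined to C8. C8 carries the second methyl group and is double bonded to N3, and N3 carries the benzyl group. C4 and N3 stand at the two ends of this chain, each with its substituent right on the reacting atom, so a bond between them closes a ring. The ring in the product has five atoms.

The step drawn here, read from left to right, is a ring closure of an N-imidoyl nitrile imine to a 4H-1,2,4-triazole.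

As drawn, one bond forms, C4-N3, and none breaks. The bonds between those two atoms are redrawn, though: on the left there is a triple bond at C4-N1 and a double bond at C8-N3, and in the product all of them belong to the ring. That leaves three questions. How far has C4-N3 come at the transition state? What has happened by then to C4-N1, N2-C8 and C8-N3? And do the two atoms that meet change their charges on the way?

Take the transition state. Bond orders are Wiberg bond orders in the IAO basis and charges are IAO charges, at B3LYP-D3(BJ)/def2-SVP. The optimised structure has a C4-N3 distance of 2.49 Å at the transition state and a C4-N3 bond order of 0.18. The closed ring has a C4-N3 distance of 1.38 Å at the product end of the path. C4-N3 stands at 11% of its change in bond order at the transition state, and the transition state is early. Along the chain, the saddle point carries a C4-N1 bond order of 2.28 at the transition state, an N2-C8 bond order of 1.18 and a C8-N3 bond order of 1.68. On the charges, C4 carries 0.08 e on C4 at the reactant end of the path and then 0.14 e on C4 at the transition state. N3 carries -0.40 e on N3 at the reactant end of the path and then -0.38 e on N3 at the transition state. The path runs in one stage.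

That brings us to your second question: how high is the climb, and where does the step end? Barriers are counted from the minimum at the reactant end of the path; unless something else is named they are given in electronic energy, in the gas phase, at ωB97M-V/def2-TZVP//B3LYP-D3(BJ)/def2-SVP. The calculation gives a 3.5 kcal/mol barrier in electronic energy above the minimum at the reactant end of the path at ωB97M-V/def2-TZVP//B3LYP-D3(BJ)/def2-SVP in the gas phase. The step ends with a -64.5 kcal/mol reaction energy in electronic energy between the minima at the two ends of the path at ωB97M-V/def2-TZVP//B3LYP-D3(BJ)/def2-SVP in the gas phase.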